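`N/[CH:8]=[CH:4]/[CH:3]=[C:5]=O`

The bonds to be made and altered among the atoms C3, C4, C5 and C8 stand in the reaction as drawn, `N/[CH:8]=[CH:4]/[CH:3]=[C:5]=O>>N[C@@H:8]1[C@H:3]2[C:5](=O)[C@H:4]21`. The bonds that change in this step: two carbon-carbon bonds form and two carbon-carbon double bonds become single bonds; the members of its class, steps that start from one molecule, drawn from a public data set and recomputed here, share this pattern. The sorting looks at the changing bonds and at which of them share an atom, at nothing beyond in the molecule; the members hold up to 9 non-hydrogen atoms. The reactant is an open chain of four carbon atoms ending in a ketene. C8 carries an amino group and one hydrogen and is double-bonded to C4, which carries one hydrogen. A single bond joins C4 to C3, which also carries one hydrogen and is double-bonded to C5, the ketene carbon, whose other double bond goes to oxygen. Across C8-C4 the amino group and C3 are drawn trans. In the same step C8-C3 forms, and C4-C5 forms. C8-C4 drops to a single bond, and C3-C5 drops to a single bond. The product is a bicyclic ketone of two three-membered rings, one of C3, C4 and C8 and one of C3, C4 and C5, which share the bond C3-C4. C5 is now a ring carbonyl carbon, C8 a ring carbon with the amino group and one hydrogen, and C3 and C4 are the two bridgehead carbons with one hydrogen each; C3, C4 and C8 are drawn as stereocentres. Geometries from B3LYP-D3(BJ)/def2-SVP; on them electronic energies in the gas phase, barriers from the minimum at the reactant end of the path. -0.2 kcal/mol: by so much this step's barrier moves from B3LYP/def2-SVP, 48.2 kcal/mol, to B3LYP-D3(BJ)/def2-SVP, 48.0 kcal/mol. The class's own record, 53 steps computed alike: a median move of -0.3 kcal/mol, eight of ten from -1.6 kcal/mol to +0.1 kcal/mol: this step lies inside that span. A small median move, -0.3 kcal/mol: the allowance is what to mind; for a next step computed alike expect the barrier at B3LYP-D3(BJ)/def2-SVP within 1.3 kcal/mol of its barrier at B3LYP/def2-SVP plus the class's median: in the class itself that held for eight of ten or more of the steps. Taken as it is, this step's barrier at B3LYP/def2-SVP misses the one at B3LYP-D3(BJ)/def2-SVP by 0.2 kcal/mol; the sum with the median, 47.9 kcal/mol, is 0.1 kcal/mol off, within the allowance. This step is one of the 53 steps counted.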